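Bonds to make and break in `N[C:2](=O)[O:5]O.C[CH:1]=[CH2:3]>>C[C@@H:1]([C:2](N)=O)[CH2:3][O:5]O`: C1-C2 forms, C3-O5 forms, C2-O5 breaks. What changes in this step is this: a carbon-carbon bond forms, a carbon-oxygen bond forms, a carbon-oxygen bond breaks and a carbon-carbon double bond becomes a single bond; the class of this step holds steps that start from two molecules, taken from a public data set and computed anew, that share one pattern of such changes with it. The sorting looks at the changing bonds and at which of them share an atom, at nothing beyond in the molecules; the members hold up to 10 non-hydrogen atoms.

Now the two molecules, for later me. `N[C:2](=O)[O:5]O` is peroxycarbamic acid. Its C2 is a carbonyl carbon carrying an amino group and the carbonyl oxygen, and its third neighbour is O5. O5 is the inner oxygen of a peroxide link, and the outer oxygen carries the one hydrogen of that link. `[CH2:3]=[CH:1]C` is propene. C1 is the substituted alkene carbon, with the methyl group and one hydrogen on it, and C3 is the methylene end, with two hydrogens. C2-O5 is the link between the carbamoyl part and the hydroperoxy part of the acid, and these two parts end up on different alkene carbons. The double bond C1-C3 drops to a single bond. At the saddle point the reacting atoms C1, C2, O5 and C3 form a ring of four atoms. New in the product `C[C@H:1]([CH2:3][O:5]O)[C:2](N)=O`: C1 bears the methyl group, one hydrogen, C3 and the primary amide carbon C2, and it is drawn as a stereocentre. C3 bears two hydrogens and the hydroperoxy group through O5.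

Gas phase, electronic energies, barriers from the separated molecules; the geometries come from B3LYP-D3(BJ)/def2-SVP. This step's barrier reads 60.9 kcal/mol at M06-2X/def2-TZVP and 58.8 kcal/mol at ωB97M-V/def2-TZVP, a move by -2.1 kcal/mol. The class's own record, 179 steps computed alike: a median move of -2.8 kcal/mol, eight of ten from -4.1 kcal/mol to -1.7 kcal/mol: this step lies inside that span. The barrier at ωB97M-V/def2-TZVP of a next step computed alike is estimated by its barrier at M06-2X/def2-TZVP with the class's median added, give or take 1.3 kcal/mol: eight of ten or more of the counted steps lay inside. Taken as it is, this step's barrier at M06-2X/def2-TZVP misses the one at ωB97M-V/def2-TZVP by 2.1 kcal/mol; adding the median gives 58.1 kcal/mol and leaves 0.7 kcal/mol: within the allowance. This step belongs to the 179 steps counted.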